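`CC[C:4](C)=[C:8]=O.CC[C:5](C)=[C:7]=O`

Ethyl and methyl sit on C4, ethyl and methyl sit on C5, and right next to each of those carbons stands a ketene carbon with its oxygen, C8 and C7: `CC[C:4](C)=[C:8]=O.CC[C:5](C)=[C:7]=O>>CC[C@@:4]1(C)[C:8](=O)[C@:5](C)(CC)[C:7]1=O`. As drawn, from left to right, this step is a [2+2] cycloaddition of two ketenes to a cyclobutane-1,3-dione. Note to self: the two molecules are the same compound drawn twice, and the labels are what tell them apart. In the left one, C4 is the substituted end of the two adjacent double bonds and C8 is the middle carbon, double-bonded to C4 on one side and to oxygen on the other. In the right one, C5 and C7 have those same roles. Neither C4 nor C5 bears a hydrogen: the ethyl group, the methyl group and the double bond to the ketene carbon fill all their valences. Two bonds form, C4-C7 and C8-C5. The pairing is crosswise: each new bond links the substituted end of one molecule to the middle carbon of the other. C4-C8 drops to a single bond, and C5-C7 drops to a single bond. The carbon-oxygen double bonds stay as drawn, and the ethyl and methyl groups take no part in the change of bonds. The product has one four-membered ring, all carbon, with two ketone groups across from each other. Going round it, the atoms run C4, C8, C5, C7. C4 and C5 now each bear four carbon neighbours, and each is drawn with a defined configuration. Counted from the separated molecules; in this class two molecules meet at the saddle point; all at B3LYP-D3(BJ)/def2-SVP in the gas phase, the geometries and harmonic frequencies too. Vibrations keep half a quantum each even at absolute zero: the zero-point energy; its change on the way to the saddle point goes into the barrier. In electronic energy 14.3 kcal/mol, with zero-point energy 15.7 kcal/mol: this reaction's correction comes to +1.4 kcal/mol. Over 99 counted reactions of the class: a median of +1.2 kcal/mol, +0.7 kcal/mol to +1.7 kcal/mol for four in five. Adding 1.2 kcal/mol to the electronic barrier of each of these reactions gave the one with zero-point energy to within 0.5 kcal/mol in at least four cases in five: the margin to keep. 14.3 kcal/mol plus 1.2 kcal/mol makes 15.5 kcal/mol; computed: 15.7 kcal/mol; the gap, 0.2 kcal/mol, lies inside the margin.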